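`CCOC(=O)[C@H:5]([CH:4]=[CH2:6])[N+:7](C)(C)[O-:2]`

The bonds that have to be made and broken are C6-O2 and C5-N7, both carrying their atom labels in the reaction `CCOC(=O)[C@H:5]([CH:4]=[CH2:6])[N+:7](C)(C)[O-:2]>>CCOC(=O)/[CH:5]=[CH:4]\[CH2:6][O:2][N:7](C)C`. The step drawn here, read from left to right, is a [2,3]-Meisenheimer rearrangement of an allylic amine oxide. The reactant is a single molecule that is neutral overall and has two opposite formal charges on neighbouring atoms: N7 bears the positive charge and two methyl groups, and O2, bonded to N7 alone, bears the negative charge. C5 is a stereocentre as drawn. It carries the ethyl ester group and one hydrogen beside N7, and its remaining bond leads to the vinyl group, in which C4 is the inner carbon and C6 the methylene end. The three carbons C5, C4 and C6 form a chain with N7 at one end, and C6, at the opposite end, is the atom that receives O2. C6-O2 forms, and C5-N7 breaks. Within the chain, C4-C5 rises to a double bond and C6-C4 drops to a single bond. The product is an uncharged hydroxylamine ether, in which O2 links N7 to the methylene carbon C6. C5 is no longer a stereocentre, and the drawing places the ester carbon and C6 on the same side of the C4-C5 double bond. Energies, geometries and harmonic frequencies alike come from B3LYP-D3(BJ)/def2-SVP, gas phase; throughout this class one molecule becomes another; each reaction energy is the difference between the reactant and the product, each at its lowest located minimum: what the product side has, less what the reactant side has. This step has an electronic reaction energy of -19.3 kcal/mol; with zero-point energy it stands at -19.7 kcal/mol: a correction of -0.4 kcal/mol. With the count of molecules unchanged no vibration is won from free motion or lost to it; each vibration holds zero-point energy even at absolute zero, and the correction comes from how stiff the vibrations are on either side. For the 17,607 computed steps of whatever class in which one molecule becomes another, the largest with 26 non-hydrogen atoms, the correction has a median of 0.0 kcal/mol, and four in five lie between -0.9 kcal/mol and +1.9 kcal/mol; without a class to go by, the rule by the count of molecules gives the estimate: the electronic reaction energy itself, with a margin of 1.9 kcal/mol. Narrowed to this class (91 counted steps) the median correction is -0.6 kcal/mol and four in five fall between -1.0 kcal/mol and -0.1 kcal/mol; the step told here stands inside that range. The class's rule gives a further step's reaction energy with zero-point energy as its electronic reaction energy less 0.6 kcal/mol, and its margin is 0.5 kcal/mol, and at least four in five of the counted corrections lie that near the median; such a margin covers the correction alone and says nothing of how accurate either reaction energy is; the class's margin, 0.5 kcal/mol, is more than half of its median correction's 0.6 kcal/mol: the class's rule tells the sign of the correction rather than its size. This step by the count of molecules: -19.3 kcal/mol unchanged, against -19.7 kcal/mol from the calculation, a gap of 0.4 kcal/mol, inside the count's margin of 1.9 kcal/mol. With the class's median instead, -19.3 kcal/mol less 0.6 kcal/mol makes -19.9 kcal/mol, 0.2 kcal/mol away from the computed -19.7 kcal/mol, inside the class's margin of 0.5 kcal/mol; the nearer estimate is the class's.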